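`CC[C:8]#[N+:6][N-:1]C.C[CH:7]=[O:5]`

An ethyl group on C8, a methyl group on N1, and a methyl group with a hydrogen on C7: that is what sits at the reacting atoms in `CC[C:8]#[N+:6][N-:1]C.C[CH:7]=[O:5]>>CC[C:8]1=[N:6][N:1](C)[C@@H:7](C)[O:5]1`.

The step drawn here, read from left to right, is a 1,3-dipolar cycloaddition of a nitrile imine to a carbonyl group.

The left side holds two molecules. `CC[C:8]#[N+:6][N-:1]C` is the nitrile imine, a chain of C8, N6 and N1 with a triple bond C8-N6, a formal plus charge on N6 and a formal minus charge on N1. `C[CH:7]=[O:5]` is acetaldehyde, its carbonyl group made up of C7 and O5. The right side holds one molecule, `CC[C:8]1=[N:6][N:1](C)[C@@H:7](C)[O:5]1`, a five-membered ring of O5, C8, N6, N1 and C7. Two bonds are new there: C8-O5 and N1-C7. The carbonyl bond C7-O5 drops to a single bond, and the triple bond C8-N6 is drawn as a double bond in the ring. The product carries no formal charges. C7 is a stereocentre as drawn, bearing O5, N1, its methyl group and its hydrogen.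

A reaction energy is the difference between the separate, relaxed molecules of the two sides; all energies are electronic energies in the gas phase; one set of geometries, optimised at B3LYP-D3(BJ)/def2-SVP, serves both levels. For this step the calculation gives a reaction energy of -50.8 kcal/mol at B3LYP/def2-SVP and of -56.2 kcal/mol at B3LYP-D3(BJ)/def2-SVP: a shift of -5.4 kcal/mol. In this class, with 67 steps counted, the same change of level shifts the reaction energy by -6.0 kcal/mol in the median, by -8.0 kcal/mol to -4.3 kcal/mol in eight of ten; among those counted, this step lies inside that span. For a further step in this class, the estimate of the reaction energy at B3LYP-D3(BJ)/def2-SVP is the value at B3LYP/def2-SVP less 6.0 kcal/mol, usually to within 2.0 kcal/mol, that span's farthest reach from its median; it is the shift's spread that the margin measures: how near either level comes to the true value is another matter. Worked on this step, -50.8 kcal/mol less 6.0 kcal/mol makes -56.8 kcal/mol; the value computed at B3LYP-D3(BJ)/def2-SVP is -56.2 kcal/mol; the two values lie 0.6 kcal/mol apart, inside the margin.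

How often such an estimate holds was counted on some computed cases of the class; for further cases it may hold less often.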